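Which bonds have to be made, and which have to change, between the labelled atoms of `BrC=[C:1]=[O:8].CC(C)[C:3](C)=[C:6]=O>>CC(C)[C@@:3]1(C)/[C:1](=C/Br)[O:8][C:6]1=O`? As drawn, from left to right, this step is a [2+2] cycloaddition of two ketenes to a 4-alkylidene beta-lactone (the diketene type). C3-C1 forms and C6-O8 forms. C3-C6 drops to a single bond, and C1-O8 drops to a single bond. Does anything break outright? No: each of those two old double bonds stays on as a single bond, and every atom of both ketenes ends up in the one product.

So what are the two molecules? On the left stands bromoketene. Its central ketene carbon is C1, doubly bonded to O8 on one side and, on the other, to a carbon that bears one bromine and one hydrogen. Beside it stands isopropylmethylketene. Its central ketene carbon is C6, which carries its own oxygen, and its terminal carbon is C3, which bears a methyl group and an isopropyl group.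

Which part of each molecule takes part, then? You can read it from the labels. Bromoketene reacts through its carbon-oxygen double bond, C1-O8, and isopropylmethylketene through its carbon-carbon double bond, C3-C6. And which double bonds stay as they are? The one from C1 to the bromine-bearing carbon, and the one from C6 to its own oxygen.

What is new in the product? A four-membered ring of C3, C1, O8 and C6, a beta-lactone. In that ring C6 is the carbonyl carbon of the lactone, bonded to O8, and C1 carries the exocyclic double bond to the bromine-bearing carbon. C3 is now a quaternary ring carbon with four different groups: methyl, isopropyl, C1 and C6. The product as drawn has one definite configuration at C3 and one definite geometry at the exocyclic double bond.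

Both barriers count from the separated molecules, at B3LYP-D3(BJ)/def2-SVP, with geometries and harmonic frequencies of that level, as ideal gases at 298.15 K and 1 atm each; in this class two molecules meet at the saddle point. The Gibbs free energy of activation is the electronic barrier plus the changes in zero-point energy and thermal enthalpy, plus the entropy term, which is minus the temperature times the change in entropy. A correction of +15.8 kcal/mol leads from 10.5 kcal/mol in electronic energy to 26.3 kcal/mol in free energy. The entropy term alone comes to +15.0 kcal/mol: at the saddle point two molecules move as one unit, and free motion has turned into vibration. 272 reactions counted for the class: a median correction of +14.0 kcal/mol, four in five between +13.1 kcal/mol and +14.9 kcal/mol; here it lies over that range. What to try on a further reaction of the class: add 14.0 kcal/mol, allow a margin of 0.9 kcal/mol; at least four cases in five stayed inside that. Here: 10.5 kcal/mol plus 14.0 kcal/mol makes 24.5 kcal/mol, against 26.3 kcal/mol computed: 1.8 kcal/mol apart, outside the margin.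

How often such an estimate holds was counted on some computed cases of the class; for further cases it may hold less often.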